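Let us put the step on the board: `C[N:1]=[N+:5]=[N-:4].C[C:3]#[C:9]c1cc(F)cc(F)c1>>C[n:1]1[n:5][n:4][c:3](C)[c:9]1-c1cc(F)cc(F)c1`. The forecaster thought at first sight of a slow step, with two stable closed-shell molecules that would have to meet unaided. As drawn, from left to right, this step is a 1,3-dipolar cycloaddition of an azide to an alkyne. Partner A is `C[N:1]=[N+:5]=[N-:4]`, which bears N1, N4 and N5, and partner B is `C[C:3]#[C:9]c1cc(F)cc(F)c1`, which bears C3 and C9.

Let us read the drawing slowly, atom by atom. Partner A has a methyl group on N1, then N5 with a formal positive charge, then N4 with a formal negative charge. Partner B has a triple bond between C3 and C9, with a methyl group on C3 and a phenyl ring bearing two fluorines on C9. Two bonds must form, N1-C9 and N4-C3. The ring of the product has five members, three nitrogens and two carbons.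

Now we follow the forecaster along this drawing. The forecaster reasoned that the two fluorines would make the aryl ring electron-poor. It reasoned that this would lower the empty orbital of partner B. The forecaster mistakenly concluded that C9 should be the carbon best suited to accept N1, whereas an electron-poor ring makes the far carbon, C3, the more electrophilic one. The forecaster argued that the methyl group should leave C3 somewhat richer in electrons, which is probably mistaken, as a methyl group tends to push π density towards the far carbon, here C9. It thought that N4 would be the electrophilic end of partner A and so, on that view of the alkyne, the end suited to C3. The forecaster inferred that the two new bonds should differ slightly at the saddle point. It expected N1-C9 to be a little shorter there than N4-C3.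

The height of the climb comes next on the board. The forecaster reasoned that an internal alkyne should react slowly. It argued that bringing two partners into an ordered cyclic arrangement should carry a free-energy penalty. The forecaster judged that these costs would settle the barrier above the complex of the two partners. For the look of the saddle point, the forecaster reasoned that a strongly exothermic ring closure should have an early transition state. It expected both new bonds to be still long at that point.

Now we turn to the calculation and begin with the energies. Barriers are counted from the complex of the two partners; unless something else is named they are given in free energy (harmonic, 1 atm), in the gas phase, at ωB97M-V/def2-TZVP//B3LYP-D3(BJ)/def2-SVP. The calculation arrives at a barrier in free energy (harmonic, 1 atm) above the complex of the two partners at ωB97M-V/def2-TZVP//B3LYP-D3(BJ)/def2-SVP in the gas phase that comes to 27.4 kcal/mol. The blind forecast of 28.0 kcal/mol for the barrier in free energy (harmonic, 1 atm) above the complex of the two partners at ωB97M-V/def2-TZVP//B3LYP-D3(BJ)/def2-SVP in the gas phase lies 0.6 kcal/mol over the calculated value and counts as a hit. For the whole step we write down a -59.5 kcal/mol reaction energy in free energy (harmonic, 1 atm) between the minima at the two ends of the path at ωB97M-V/def2-TZVP//B3LYP-D3(BJ)/def2-SVP in the gas phase. As for the shape of the route, the path has a single stage.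

Next comes the geometry of the saddle point, one forming bond at a time. The optimised structure has N1-C9 at 2.23 Å at the transition state. The forecast of 2.18 Å for N1-C9 is 0.05 Å shorter than the calculated value and counts as a hit. On the other side we read N4-C3 at 2.14 Å. The forecast of 2.30 Å for N4-C3 is 0.16 Å longer than the calculated value. Set side by side, N4-C3 at the transition state, 2.14 Å, is shorter than N1-C9, 2.23 Å. The forecaster's guess that N1-C9 would be the shorter of the two does not hold. Beside these we write N1-C9 at 1.37 Å at the product end of the path and N4-C3 at 1.36 Å.

Which pair of frontier orbitals lies closer? Partner A brings the HOMO of partner A at -7.0 eV at B3LYP-D3(BJ)/def2-SVP and the LUMO of partner A at -0.8 eV at B3LYP-D3(BJ)/def2-SVP. Partner B brings the HOMO of partner B at -6.6 eV at B3LYP-D3(BJ)/def2-SVP and the LUMO of partner B at -1.3 eV at B3LYP-D3(BJ)/def2-SVP. Across the two partners, the gap from the HOMO of partner A to the LUMO of partner B at B3LYP-D3(BJ)/def2-SVP, 5.7 eV, and the gap from the HOMO of partner B to the LUMO of partner A at B3LYP-D3(BJ)/def2-SVP, 5.9 eV, are about the same.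

Let us now look at the electrons, and we need our terms for that: the charges are IAO charges and the bond orders are of Wiberg's kind, in the IAO basis, at B3LYP-D3(BJ)/def2-SVP. Between the partners the calculation has a net charge of 0.00 e on partner A at the transition state and a net charge of 0.00 e on partner B at the transition state. At the nitrogen ends, N1 shows -0.28 e on N1 at the reactant end of the path and -0.20 e on N1 at the transition state. The other end, N4, shows -0.21 e on N4 at the reactant end of the path and -0.17 e on N4 at the transition state.

How far have the bonds come at the top of the climb? For the two forming bonds, the bond order of N4-C3 at the transition state, 0.31, is larger than that of N1-C9, 0.25. Inside the two partners the computed structure has an N5-N4 bond order of 2.10 at the transition state and a C9-C3 bond order of 2.42. N1-C9 has covered 21% of the way to its product bond order, and N4-C3 has covered 23% of the way to its product bond order. At the transition state, N4-C3 and N1-C9 are about equally far along. The two forming bonds have made 22% of their change in bond order on average at the transition state. The blind forecast that the transition state would be early holds: the saddle point is early.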